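At the reactant end of the path stand the two partners of the reaction `C/[N+:1]([O-:8])=[CH:9]/c1cccs1.FC[C:4]#[CH:2]>>C[N:1]1[O:8][C:4](CF)=[CH:2][C@H:9]1c1cccs1`, and every bond is still as drawn on the left. In one partner, N1 carries a methyl group and a formal positive charge. It is bonded to O8, which carries a formal negative charge, and it is double-bonded to C9. C9 carries one hydrogen and a thiophene ring, attached through a ring carbon next to sulfur. In the other partner, C2 is a terminal alkyne carbon with one hydrogen, triply bonded to C4, and C4 carries the fluoromethyl group.

As drawn, from left to right, this step is a 1,3-dipolar cycloaddition of a nitrone to an alkyne.

Reading across the arrow, two bonds form: C9-C2 and O8-C4. They close a ring of five atoms, running N1, O8, C4, C2, C9 and back to N1. In that ring, C9-N1 drops to a single bond, and the triple bond C2-C4 becomes a double bond. The formal charges on N1 and O8 are gone from the drawn product. C9 is now a stereocentre as drawn, with hydrogen and the thiophene ring as its two substituents outside the ring. The methyl group stays on N1 and the fluoromethyl group stays on C4.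

Here the level is B3LYP-D3(BJ)/def2-SVP in the gas phase, energies are told in electronic energy and a barrier is measured from the complex of the two partners, save where something else is named. Bond orders are Wiberg bond orders in the IAO basis and charges are IAO charges.

The atoms to look at along the path are the pair C9 and C2 and the pair O8 and C4. The point at 3% of the stretch of the path in which the bonds change has an electronic energy at B3LYP-D3(BJ)/def2-SVP in the gas phase of 8.5 kcal/mol above the complex of the two partners, with 2.60 Å for C9-C2 (bond order 0.06), 2.45 Å for O8-C4 (0.07).

How high is the barrier to closing this ring? The calculation gives a barrier that comes to 18.6 kcal/mol in electronic energy above the complex of the two partners at B3LYP-D3(BJ)/def2-SVP in the gas phase, and beside it stands a barrier that comes to 20.3 kcal/mol in electronic energy above the complex of the two partners at ωB97M-V/def2-TZVP//B3LYP-D3(BJ)/def2-SVP in the gas phase.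

Where does the transition state lie? The two forming bonds have made 34% of their change in bond order at the transition state, on average: by that measure (under 40% early, over 60% late) it is early; where it lies on the way, in per cent of the stretch, is another measure.

The path has a single stage.

The atoms to look at again are C9, C2, O8 and C4. The point at 41% of the stretch of the path in which the bonds change has an electronic energy at B3LYP-D3(BJ)/def2-SVP in the gas phase of 18.6 kcal/mol above the complex of the two partners, with 2.13 Å for C9-C2 (bond order 0.38), 2.08 Å for O8-C4 (0.33).

At 41% of that stretch the path is not yet at its end: the energy there lies 52.0 kcal/mol above the minimum at the product end of the path. The step as a whole has a reaction energy of -33.4 kcal/mol in electronic energy between the minima at the two ends of the path at B3LYP-D3(BJ)/def2-SVP in the gas phase.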